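`CC(C)(C)[C:4]1=[C:8](C(F)(F)F)[O:6][C:9](=[O:1])[C:7]1=[O:3]`

Which bonds change in this step, and how do I read the two sides of the arrow?

Start with the drawing, where a tert-butyl group sits on C4 and a trifluoromethyl group on C8, the two ring carbons next to the reacting atoms C7 and O6: `CC(C)(C)[C:4]1=[C:8](C(F)(F)F)[O:6][C:9](=[O:1])[C:7]1=[O:3]>>CC(C)(C)[C:4]([C:8](C(F)(F)F)=[O:6])=[C:7]=[O:3].[C-:9]#[O+:1]`.

The step drawn here, read from left to right, is a loss of carbon monoxide from a furan-2,3-dione to an alpha-oxoketene.

The reactant is a five-membered ring with one oxygen among its members and two carbonyl groups side by side. C9 is the carbon of one of those carbonyl groups, with O1 as its oxygen; C7 is the carbon of the other, with O3. Two bonds break, O6-C9 and C9-C7, and each has C9 at one end. No bond forms between atoms that were apart in the reactant. The ring is gone on the product side. C9 and O1 stand there as a molecule of their own, carbon monoxide, and C9-O1 rises to a triple bond, drawn with a formal negative charge on C9 and a formal positive charge on O1. The other product is an open chain. In it O6 is bonded to C8 alone, C8-O6 rises to a double bond, and a ketone carbonyl group stands at C8. C4-C8 drops to a single bond. C7-C4 rises to a double bond, and with its double bond to O3, C7 is the ketene carbon. C4 joins the ketone carbon to the ketene carbon.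

The class is one in which one molecule becomes two; the geometries, the harmonic frequencies and the energies all come from one level, B3LYP-D3(BJ)/def2-SVP in the gas phase; both reaction energies are differences between the separate, relaxed molecules of the two sides, product side less reactant side; 298.15 K, every species an ideal gas at 1 atm. For this step the calculation gives a reaction energy of 15.4 kcal/mol in electronic energy and of -1.2 kcal/mol in free energy: its correction is -16.6 kcal/mol. One molecule ends as two, so vibration has turned into free motion: the entropy term alone comes to -13.9 kcal/mol; the remaining -2.7 kcal/mol of the correction comes from zero-point energy and thermal enthalpy. Class aside, over 8,144 computed steps in which one molecule becomes two, none larger than 24 non-hydrogen atoms, around a median of -15.1 kcal/mol, four in five of the corrections lie from -17.1 kcal/mol to -13.3 kcal/mol; where no class is known, take 15.1 kcal/mol off the electronic reaction energy and keep a margin of 2.0 kcal/mol. That margin comes from the steps counted, most of which lose a small molecule, and does not hold for every class: many steps that split a molecule take off about 18 kcal/mol. -15.7 kcal/mol is the median correction of 350 counted steps of this one class; four in five of them lie from -16.2 kcal/mol to -14.9 kcal/mol; this step lies under that range. On a further step of the class the estimate of the reaction energy in free energy is its electronic reaction energy less 15.7 kcal/mol, give or take 0.8 kcal/mol, that range's farthest reach from its median; the two margins come from how far the corrections scatter; the error of the level itself is in neither. The coarser rule, worked on this step, gives 0.3 kcal/mol where the calculation has -1.2 kcal/mol: 1.5 kcal/mol apart, inside the coarser rule's margin of 2.0 kcal/mol. By the class's rule the estimate is 15.4 kcal/mol less 15.7 kcal/mol, or -0.3 kcal/mol: a gap of 0.9 kcal/mol to the computed -1.2 kcal/mol, outside that rule's margin of 0.8 kcal/mol; the nearer estimate is the class's. B3LYP-D3(BJ)/def2-SVP puts this step's electronic reaction energy too high: on the same geometries ωB97M-V/def2-TZVP gives +7.4 kcal/mol.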